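`F[C:9]F.CC[CH:1]=[C:7](C)C`

Two fluorine atoms sit on C9, an ethyl group and a hydrogen on C1, and two methyl groups on C7 in the step `F[C:9]F.CC[CH:1]=[C:7](C)C>>CC[C@H:1]1[C:9](F)(F)[C:7]1(C)C`. As drawn, from left to right, this step is an addition of a singlet carbene to an alkene (cyclopropanation). The left side holds two molecules: `F[C:9]F`, difluorocarbene, with C9 as its divalent carbon, and `CC[CH:1]=[C:7](C)C`, an alkene whose double bond joins C1 and C7. The right side holds one molecule, `CC[C@@H:1]1[C:7](C)(C)[C:9]1(F)F`, a substituted cyclopropane. Two bonds form, C9-C1 and C9-C7, and both start from the one carbon of the carbene. The new bonds close a ring of three carbon atoms. C9 starts with two bonds, to its fluorine atoms, and ends with four, its two new ones running to the former alkene carbons. No bond breaks as drawn; C1-C7 drops to a single bond. C1 is drawn with a defined configuration in the product, and it is the one stereocentre of the ring. Geometries, harmonic frequencies and energies are all computed at B3LYP-D3(BJ)/def2-SVP in the gas phase; a reaction energy here is the product side's energy less the reactant side's, taken between the separate, relaxed molecules of the two sides; the class is one in which two molecules become one. This step's reaction energy is -56.3 kcal/mol in electronic energy and -52.1 kcal/mol with zero-point energy: a correction of +4.2 kcal/mol. Joining two molecules into one turns part of their free motion into vibrations; each vibration holds zero-point energy even at absolute zero, and the product side carries more of that energy. Over 22,029 computed steps of every class in which two molecules become one (up to 28 non-hydrogen atoms), the median correction is +4.5 kcal/mol, four in five from +3.4 kcal/mol to +5.6 kcal/mol; for a step whose class is not counted, that gives: electronic reaction energy plus 4.5 kcal/mol, margin 1.1 kcal/mol. That count is mostly of cycloadditions, though, and a whole class of any kind can lie outside its margin. Among 134 counted steps of this class the median correction is +4.0 kcal/mol; +3.6 kcal/mol to +4.3 kcal/mol holds four in five; the step told here stands inside that range. On a further step of the class the estimate of the reaction energy with zero-point energy is its electronic reaction energy plus 4.0 kcal/mol, give or take 0.4 kcal/mol, that range's farthest reach from its median; neither margin says how accurate a reaction energy is at this level: each measures the spread of the correction. On this step the coarser rule gives -51.8 kcal/mol against -52.1 kcal/mol computed: 0.3 kcal/mol apart, inside the coarser rule's margin of 1.1 kcal/mol. By the class's median, -56.3 kcal/mol plus 4.0 kcal/mol, the estimate for this step is -52.3 kcal/mol: a gap of 0.2 kcal/mol to the computed -52.1 kcal/mol, inside the class's margin of 0.4 kcal/mol; of the two the class's rule lands nearer.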